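How much of its one new bond does this step need in place at the top of its climb? The step to examine is `C[N+:2](=[CH2:6])[C-:4](C#N)[C:3](C(F)(F)F)=[O:8]>>C[N:2]1[CH2:6][O:8][C:3](C(F)(F)F)=[C:4]1C#N`. As drawn, from left to right, this step is a ring closure of an acyl azomethine ylide to a 4-oxazoline.

On the left, N2 bears a methyl group, carries a formal positive charge and is double-bonded to the methylene carbon C6. Its other neighbour, C4, carries a formal negative charge and the cyano group. C4 is joined to C3, the carbonyl carbon that bears the trifluoromethyl group and is double-bonded to O8. The product holds a five-membered ring of one nitrogen, three carbons and one oxygen.

What has to change? C6-O8 forms, and nothing breaks. C4-C3 rises to a double bond, N2-C6 drops to a single bond, and C3-O8 drops to a single bond. The drawing gives no timing for any of this. Does the new bond run on its own, or do the other three shift with it? Does charge move at the two atoms that meet? Where on the path does the saddle point stand? Each of these needs an answer before any height is worth quoting.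

By bond order is meant the Wiberg bond order in the IAO basis, by charge the IAO charge, at B3LYP-D3(BJ)/def2-SVP.

Start with the distance that has to close. The optimised structure has C6-O8 measuring 2.00 Å at the transition state, and the other end brings C6-O8 measuring 1.45 Å at the product end of the path. That contact carries a bond order of 0.39 for C6-O8 at the transition state, and C6-O8 has made 36% of its change in bond order.

And the other three bonds? The calculation finds a bond order of 1.40 for C4-C3, a bond order of 1.44 for N2-C6 and a bond order of 1.43 for C3-O8.

What of the atoms that meet? The methylene end carries -0.17 e on C6 at the reactant end of the path and -0.01 e on C6 at the transition state. The oxygen end carries -0.44 e on O8 at the reactant end of the path and -0.42 e on O8 at the transition state.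

Where does all this put the saddle point? The saddle point is early, and along the path the bonds change in one stage.

A height means something only once its zero is named. Barriers are counted from the minimum at the reactant end of the path; unless something else is named they are given in electronic energy, in the gas phase, at ωB97X-D/def2-TZVP//B3LYP-D3(BJ)/def2-SVP. How high, then, is the saddle point? The climb comes out as a barrier in electronic energy above the minimum at the reactant end of the path at ωB97X-D/def2-TZVP//B3LYP-D3(BJ)/def2-SVP in the gas phase that comes to 9.9 kcal/mol. And where does the step end? It closes with a -5.4 kcal/mol reaction energy in electronic energy between the minima at the two ends of the path at ωB97X-D/def2-TZVP//B3LYP-D3(BJ)/def2-SVP in the gas phase.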